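`Fc1c(F)c(F)c([CH2:7][C:9][Cl:4])c(F)c1F`

The bonds to be made and broken, H7-C9 and H7-C7, are read from the labels of `Fc1c(F)c(F)c([CH2:7][C:9][Cl:4])c(F)c1F>>Fc1c(F)c(F)c(/[CH:7]=[CH:9]\[Cl:4])c(F)c1F`. As drawn, from left to right, this step is a 1,2-shift of hydrogen in a singlet carbene. The reactant, `Fc1c(F)c(F)c([CH2:7][C:9][Cl:4])c(F)c1F`, is a single neutral molecule: a benzene ring with five fluorine atoms and, on its sixth ring carbon, a side chain of two carbon atoms. C7 is the chain's methylene carbon, the one joined to the ring, and H7 is one of its two hydrogen atoms. C9 is the carbene carbon at the end of the chain; it bears Cl4 and no hydrogen. The product, `Fc1c(F)c(F)c(/[CH:7]=[CH:9]\[Cl:4])c(F)c1F`, is again a single neutral molecule, an alkene whose two doubly bonded carbons are C7 and C9. It has the same atoms as the reactant in a new arrangement, which makes the two sides isomers. H7-C9 is the new bond on the product side, and H7-C7 is lost. C7-C9 rises to a double bond, drawn with the ring and Cl4 on the same side of it. C7 carries one hydrogen atom on the product side, where the reactant has two, and C9 carries the former H7, where the reactant has none. Each reaction energy is the difference between the reactant and the product, each at its lowest located minimum: what the product side has, less what the reactant side has; everything here is at B3LYP-D3(BJ)/def2-SVP in the gas phase, the geometries and harmonic frequencies too; the class is one in which one molecule becomes another. This step has an electronic reaction energy of -61.0 kcal/mol; with zero-point energy it stands at -59.2 kcal/mol: a correction of +1.8 kcal/mol. Every vibration keeps some energy even at absolute zero, its zero-point energy; the number of molecules stays the same, so no free motion is traded for vibration: the correction comes from vibrations that have grown stiffer or softer. Over 14,077 computed steps of every class in which one molecule becomes another (up to 26 non-hydrogen atoms), around a median of 0.0 kcal/mol, four in five of the corrections lie from -0.9 kcal/mol to +1.8 kcal/mol; without a class to go by, the estimate is the electronic reaction energy itself, give or take 1.8 kcal/mol. In this class by itself 117 steps are counted: a median correction of +1.6 kcal/mol, with four in five from +0.8 kcal/mol to +2.0 kcal/mol; the step told here stands inside that range. On a further step of the class the estimate of the reaction energy with zero-point energy is its electronic reaction energy plus 1.6 kcal/mol, give or take 0.8 kcal/mol (how far that range reaches from its median); the margins told here describe the correction's spread, not the reaction energy's accuracy. Worked on this step, the rule by the count of molecules keeps -61.0 kcal/mol; computed: -59.2 kcal/mol; 1.8 kcal/mol apart, inside the count's margin of 1.8 kcal/mol. The class's rule, worked likewise: -61.0 kcal/mol plus 1.6 kcal/mol gives -59.4 kcal/mol, 0.2 kcal/mol from the computed -59.2 kcal/mol, inside the class's margin of 0.8 kcal/mol; on this step the class's rule is the closer of the two.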